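What bonds change in the step `CC(C)[CH:8]=[C:7]=O.C[C:6]1=[CH:2]C1>>CC(C)[C@@H:8]1[C:7](=O)[C@@H:2]2C[C@:6]12C`, and what sits at the atoms that react?

The step drawn here, read from left to right, is a [2+2] cycloaddition of a ketene with an alkene to a cyclobutanone.

In the ketene, C8 carries an isopropyl group and one hydrogen and is doubly bonded to C7, and C7 carries the carbonyl oxygen. In the alkene, C6 carries a methyl group and is doubly bonded to C2, which carries one hydrogen; a methylene carbon joins C2 and C6 into a three-membered ring. Two bonds form between the molecules. C8-C6 forms between the isopropyl-bearing end of the ketene and the methyl-bearing alkene carbon. C7-C2 forms between the carbonyl carbon and the alkene carbon with the hydrogen. C8-C7 drops to a single bond, and C2-C6 drops to a single bond. The product has C8, C7, C2 and C6 in a four-membered ring, with the ketone at C7 and the methylene carbon bridging C2 and C6. C8, C2 and C6 are stereocentres as drawn in the product.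

A barrier is counted from the separated molecules; nothing was optimised in a solvent model: the gas-phase geometries are kept, and the energy in such a model is computed on them as they are; the barriers told here are electronic energies, all at B3LYP-D3(BJ)/def2-SVP. The barrier of this step is 10.9 kcal/mol in the gas phase, 7.4 kcal/mol in a conductor-like polarizable continuum model of acetonitrile, and the shift is -3.5 kcal/mol. With 72 steps of this class counted, the barrier shifts by a median of -3.5 kcal/mol, in eight of ten steps by -5.8 kcal/mol to -1.8 kcal/mol; this step belongs to those counted and lies within that span. If a further step of this class is in question, to get the barrier in the conductor-like model of acetonitrile, take 3.5 kcal/mol off the one in the gas phase; the margin that goes with the estimate is 2.3 kcal/mol, the span's greatest distance from the median; that margin is on the change of medium alone; at 2.3 kcal/mol the margin is over half of the median's 3.5 kcal/mol: the rule says which way the barrier shifts rather than how far. For the step at hand, 10.9 kcal/mol less 3.5 kcal/mol gives 7.4 kcal/mol, the very value computed in the conductor-like model of acetonitrile, to the tenth; without the 3.5 kcal/mol of the rule the gap is 3.5 kcal/mol.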